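Look at `O=[C:6]=[CH:2]Br.C[C:4]1=[CH:1]C1>>C[C@:4]12C[C@H:1]1[C@@H:2](Br)[C:6]2=O` and name the bonds that have to be made and broken. As drawn, from left to right, this step is a [2+2] cycloaddition of a ketene with an alkene to a cyclobutanone. Two bonds have to be made: C2-C1 and C6-C4. Which bonds have to be broken outright? None of them: C2-C6 drops to a single bond, and C4-C1 drops to a single bond, so the atoms of each old double bond stay linked.

Now take the two molecules in turn, as you read them from the left. The ketene `O=[C:6]=[CH:2]Br` is a short chain. Its middle carbon, C6, carries a double bond to oxygen and a double bond to C2, and it bears nothing else. C2 bears one hydrogen and one bromine.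

What is the partner? The alkene `C[C:4]1=[CH:1]C1` is a cyclopropene, a three-membered ring of carbons with its double bond between C4 and C1. C4 bears a methyl group, C1 bears a hydrogen, and the third ring atom is an unlabelled methylene carbon joined to both of them.

Which end meets which? You can read that from the labels: C2, the carbon with the bromine, is joined to C1, the carbon with the hydrogen, and C6, the carbonyl carbon, is joined to C4, the carbon with the methyl group.

What is new in the product `C[C@:4]12C[C@H:1]1[C@@H:2](Br)[C:6]2=O`? It has a four-membered ring made of C2, C6, C4 and C1, fused to the three-membered ring along C4-C1, and it is drawn with a defined configuration at C4, C1 and C2.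

Counted from the separated molecules: electronic energies, gas phase, geometries from B3LYP-D3(BJ)/def2-SVP throughout. The barrier of this step: 14.4 kcal/mol at M06-2X/def2-TZVP; 14.0 kcal/mol at ωB97M-V/def2-TZVP; the move, -0.4 kcal/mol. The class's own record, 87 steps computed alike: a median move of +0.1 kcal/mol, eight of ten from -0.5 kcal/mol to +0.5 kcal/mol: this step lies inside that span. Between M06-2X/def2-TZVP and ωB97M-V/def2-TZVP the class's median move is small, +0.1 kcal/mol: on a next step of this class computed alike it is the allowance that counts: 0.6 kcal/mol around the barrier at M06-2X/def2-TZVP with the median added, as in eight of ten or more of these steps. This step's own sum, 14.5 kcal/mol, misses its barrier at ωB97M-V/def2-TZVP by 0.5 kcal/mol: within the allowance; with nothing added the two barriers lie 0.4 kcal/mol apart; this step is one of the 87 steps counted.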